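Start with what is certain, the drawing: `CS[C:3](=[S:8])[O:5][C:6](C)(CC(F)(F)F)[CH3:4]>>CS[C:3]([SH:8])=[O:5].C[C:6](CC(F)(F)F)=[CH2:4]`. C6 is a tertiary carbon: it carries O5, the methyl carbon C4, a further methyl group and a trifluoroethyl group. C4 holds H4. O5 joins C6 to C3, and C3 bears the thiocarbonyl sulfur S8 and a second sulfur with a methyl group on it. As drawn, from left to right, this step is a Chugaev elimination. Which bonds have to change? H4-S8 forms, and H4-C4 and C6-O5 break. C4-C6 rises to a double bond, O5-C3 rises to a double bond, and C3-S8 drops to a single bond. At the transition state the reacting atoms form a ring of six atoms.

What might one expect from the structures alone? The forecaster reasoned that a tertiary C6 would ease the cleavage of C6-O5. It expected the unactivated methyl group at C4 to work against this. The forecaster thought the pull of the trifluoromethyl group would stiffen the H4-C4 bond, which is probably mistaken, as so distant a group should barely affect that bond and would, if anything, make H4 more acidic. The forecaster judged that these effects would balance each other in the barrier. For the overall energy, the forecaster reasoned that the new carbonyl would be a strong gain. It expected a weak H4-S8 bond and a terminal alkene to offset that gain. The forecaster concluded that the step would end above the reactant.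

A number means nothing until its frame is stated: here the level is ωB97M-V/def2-TZVP//B3LYP-D3(BJ)/def2-SVP in the gas phase, energies are told in electronic energy and a barrier is measured from the reactant at its lowest located minimum, save where something else is named. How high is the saddle point? The calculation gives a barrier that comes to 36.0 kcal/mol in electronic energy above the reactant at its lowest located minimum at ωB97M-V/def2-TZVP//B3LYP-D3(BJ)/def2-SVP in the gas phase. The blind forecast of 30.0 kcal/mol for the barrier in electronic energy above the reactant at its lowest located minimum at ωB97M-V/def2-TZVP//B3LYP-D3(BJ)/def2-SVP in the gas phase proved 6.0 kcal/mol too low.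

Is a bare electronic figure enough? Zero-point energy is the vibrational energy that a molecule keeps even in its lowest vibrational state. With that term included, the step shows a barrier that comes to 31.9 kcal/mol in electronic energy with zero-point energy above the reactant at its lowest located minimum at ωB97M-V/def2-TZVP//B3LYP-D3(BJ)/def2-SVP in the gas phase. Enthalpy brings a barrier that comes to 32.0 kcal/mol in enthalpy above the reactant at its lowest located minimum at ωB97M-V/def2-TZVP//B3LYP-D3(BJ)/def2-SVP in the gas phase. And free energy? The harmonic treatment yields a barrier that comes to 31.1 kcal/mol in free energy (harmonic, 1 atm) above the reactant at its lowest located minimum at ωB97M-V/def2-TZVP//B3LYP-D3(BJ)/def2-SVP in the gas phase. Do the low modes matter? Their treatment after Grimme yields a barrier that comes to 31.5 kcal/mol in free energy (low modes after Grimme, 1 atm) above the reactant at its lowest located minimum at ωB97M-V/def2-TZVP//B3LYP-D3(BJ)/def2-SVP in the gas phase. Does the standard state matter? The harmonic count at the other standard state stands at a barrier that comes to 31.1 kcal/mol in free energy (harmonic, 1 M) above the reactant at its lowest located minimum at ωB97M-V/def2-TZVP//B3LYP-D3(BJ)/def2-SVP in the gas phase. The Grimme count at that standard state stands at a barrier that comes to 31.5 kcal/mol in free energy (low modes after Grimme, 1 M) above the reactant at its lowest located minimum at ωB97M-V/def2-TZVP//B3LYP-D3(BJ)/def2-SVP in the gas phase.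

From where is the count made? The minimum at the reactant end of the path is a starting point of its own, and from there the step has a barrier that comes to 36.0 kcal/mol in electronic energy above the minimum at the reactant end of the path at ωB97M-V/def2-TZVP//B3LYP-D3(BJ)/def2-SVP in the gas phase.

Where does the step lead? The calculation finds an 8.5 kcal/mol reaction energy in electronic energy between the minima at the two ends of the path at B3LYP-D3(BJ)/def2-SVP in the gas phase. The step shows an 8.2 kcal/mol reaction energy in electronic energy between the minima at the two ends of the path at ωB97M-V/def2-TZVP//B3LYP-D3(BJ)/def2-SVP in the gas phase. The path also carries an 11.0 kcal/mol reaction energy in electronic energy between the separate, relaxed molecules of the two sides at ωB97M-V/def2-TZVP//B3LYP-D3(BJ)/def2-SVP in the gas phase. The blind forecast of 4.0 kcal/mol for the reaction energy in electronic energy between the separate, relaxed molecules of the two sides at ωB97M-V/def2-TZVP//B3LYP-D3(BJ)/def2-SVP in the gas phase proved 7.0 kcal/mol too low.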